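Which groups sit on the reacting atoms of this step, `COc1cccc([C@H:10]2[CH:1]=[CH:5][CH2:8][CH:11]=[CH:3]2)c1>>COc1cccc(-[c:10]2[cH:1][cH:5][cH:8][cH:11][cH:3]2)c1.[H][H]`?

The step drawn here, read from left to right, is a loss of dihydrogen from a cyclohexa-1,4-diene to an arene.

In the six-membered ring of the reactant `COc1cccc([CH:10]2[CH:1]=[CH:5][CH2:8][CH:11]=[CH:3]2)c1`, C10 carries H10 and a meta-methoxyphenyl group, and its ring neighbours are C1 and C3. C8 carries H8 and one further hydrogen, and its ring neighbours are C5 and C11. The double bonds C1-C5 and C11-C3 each join a neighbour of C10 to a neighbour of C8.

Which bonds are made and broken? The H10-C10 bond and the C8-H8 bond break, and H10-H8 forms, which gives the dihydrogen molecule `[H][H]`.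

What does the ring look like in the product? In `COc1cccc(-[c:10]2[cH:1][cH:5][cH:8][cH:11][cH:3]2)c1`, the atoms C10, C1, C5, C8, C11 and C3 make up a benzene ring. C10-C1, C10-C3, C5-C8 and C8-C11 are drawn single in the reactant, and in the product they are bonds of that benzene ring, as are C1-C5 and C11-C3. C10 now carries no hydrogen, and C8 carries one.

Every structure stays as optimised in the gas phase; a solvent model changes the energy alone; the zero of every barrier is the reactant at its lowest located minimum; all barriers rest on electronic energies from B3LYP-D3(BJ)/def2-SVP.

This step's barrier is 45.0 kcal/mol in a conductor-like polarizable continuum model of acetonitrile and 45.2 kcal/mol in the SMD (solvation model based on density) continuum model of acetonitrile: a change of +0.2 kcal/mol.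

With 117 steps of this class counted, the median of the shifts is +0.3 kcal/mol, and +0.2 kcal/mol to +0.3 kcal/mol is the span of eight in ten; this step is one of the counted; it lies at the lower edge of that span.

Should a further step of the class come up, to get the barrier in the SMD model of acetonitrile, add 0.3 kcal/mol to the one in the conductor-like model of acetonitrile; the margin that goes with the estimate is 0.1 kcal/mol (so far does the span reach from its median); the margin speaks of the shift alone and leaves open whether either model is right.

On the present step 45.0 kcal/mol plus 0.3 kcal/mol comes out at 45.3 kcal/mol; computed in the SMD model of acetonitrile, the barrier is 45.2 kcal/mol; the two lie 0.1 kcal/mol apart, inside the margin; with nothing added the gap would be 0.2 kcal/mol.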